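Start with the drawn reactant `C#[C:2][N:3](N)[C:7](C)=[O:1]`. N3 carries three groups: an ethynyl group attached through C2, an amino group, and an acetyl group whose carbonyl carbon is C7. C7 in turn holds a methyl group and the carbonyl oxygen O1. In the product `C#[C:2][O:1]/[C:7](C)=[N:3]/N` the ethynyl group sits on O1, and N3 still bears its amino group.

Reading one drawing against the other, the ethynyl carbon moves from nitrogen to oxygen across the acetyl unit. C2-O1 forms and N3-C2 breaks. N3-C7 rises to a double bond, and C7-O1 drops to a single bond. At the saddle point the reacting atoms O1, C2, N3 and C7 form a ring of four atoms. The saddle point and the minima on both sides of it were optimised at B3LYP-D3(BJ)/def2-SVP, and every other level named below is a single point on those structures.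

Two things are open. How high is the climb for this migration? And how does the number differ when the level named beside it is another one?

A word on conventions comes before any energy: unless something else is named, an energy here is an electronic energy at B3LYP-D3(BJ)/def2-SVP in the gas phase, and a barrier is counted from the minimum at the reactant end of the path.

The shifts come ahead of the barriers. Keeping the basis set and leaving out the dispersion correction comes as the opening comparison: in electronic energy in the gas phase, the change from B3LYP-D3(BJ)/def2-SVP to B3LYP/def2-SVP//B3LYP-D3(BJ)/def2-SVP moves the barrier, counted from the minimum at the reactant end of the path, by 0.8 kcal/mol, which counts as about the same. Next comes the remaining level: in electronic energy in the gas phase, the change from B3LYP-D3(BJ)/def2-SVP to ωB97M-V/def2-TZVP//B3LYP-D3(BJ)/def2-SVP lowers the barrier, counted from the minimum at the reactant end of the path, by 1.5 kcal/mol.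

Now the barriers themselves. For the migration of the ethynyl group, the barrier in electronic energy above the minimum at the reactant end of the path in the gas phase, always with the saddle point and the minima on both sides as optimised at B3LYP-D3(BJ)/def2-SVP, comes to 60.3 kcal/mol at B3LYP-D3(BJ)/def2-SVP, 59.5 kcal/mol at B3LYP/def2-SVP and 58.8 kcal/mol at ωB97M-V/def2-TZVP.

What does the product cost relative to the reactant? At the geometry's own level the calculation gives a 23.3 kcal/mol reaction energy in electronic energy between the minima at the two ends of the path at B3LYP-D3(BJ)/def2-SVP in the gas phase. The dispersion-free single points yield a 22.6 kcal/mol reaction energy in electronic energy between the minima at the two ends of the path at B3LYP/def2-SVP//B3LYP-D3(BJ)/def2-SVP in the gas phase. The remaining level returns a 22.6 kcal/mol reaction energy in electronic energy between the minima at the two ends of the path at ωB97M-V/def2-TZVP//B3LYP-D3(BJ)/def2-SVP in the gas phase.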